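What sits on and next to the reacting atoms, read straight off the drawing: `C[c:5]1[n:11][cH:7][cH:3][n:4][n:9]1.C[Se][CH:10]=[CH2:1]>>C[Se][C@@H:10]1[C@H:3]2[CH:7]=[N:11][C@:5](C)([N:9]=[N:4]2)[CH2:1]1`. The step drawn here, read from left to right, is a Diels-Alder reaction of an azine with an alkene.

The azine is a methyl triazine, one six-membered ring of three carbons and three nitrogens, running C5, N11, C7, C3, N4, N9 round the ring, with N9 closing back onto C5. C3 and C5 stand opposite each other, and these two are its reacting carbons. C5 carries the methyl group, the one substituent on the ring, and has a ring nitrogen on each flank, N9 and N11. C3 carries a hydrogen, with N4 on one flank and C7 on the other; C7 bears a hydrogen of its own.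

The alkene is methyl vinyl selenide. C10 carries a hydrogen and a selenium atom, which in turn bears a methyl group. C1 is a methylene end with two hydrogens.

Two bonds form: C5-C1 and C3-C10. The methyl-bearing carbon of the azine is joined to the methylene end, and its hydrogen-bearing carbon to the selenium-bearing carbon. No bond breaks in this step. C1-C10 drops to a single bond. In the azine ring, C5-N9, N4-C3, C5-N11 and C7-C3 each drop to a single bond, while N9-N4 and N11-C7 each rise to a double bond.

The product is a bicyclic cage with C3 and C5 as bridgeheads, linked by three two-atom bridges: N4-N9, C7-N11 and C10-C1. C5 now bears the methyl group, N9, N11 and C1; C3 bears its hydrogen, N4, C7 and C10; C10 keeps the selenium group.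

In this class two molecules meet at the saddle point; level, geometries and harmonic frequencies: B3LYP-D3(BJ)/def2-SVP, gas phase; both barriers count from the separated molecules. Vibrations keep half a quantum each even at absolute zero: the zero-point energy; its change on the way to the saddle point goes into the barrier. The barrier goes from 17.2 kcal/mol in electronic energy to 18.8 kcal/mol with zero-point energy: by +1.6 kcal/mol. Four in five of 223 counted reactions of the class show a correction from +1.5 kcal/mol to +2.1 kcal/mol, median +1.8 kcal/mol. Adding 1.8 kcal/mol to the electronic barrier of each of these reactions gave the one with zero-point energy to within 0.3 kcal/mol in at least four cases in five: the margin to keep. For this reaction the sum is 19.0 kcal/mol, the computed barrier 18.8 kcal/mol: a gap of 0.2 kcal/mol, inside the margin.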